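The bonds that have to be made and broken carry their atom labels in the reaction as drawn: `CC[C@@H:3](C)[c:2]1[n:4][o:1][c:5](=O)[o:9]1>>CC[C@@H:3](C)[N:4]=[C:2]=[O:9].O=[C:5]=[O:1]`. The step drawn here, read from left to right, is a loss of carbon dioxide from a dioxazolone to an isocyanate (the Lossen type). C3-N4 is the one bond that forms; C3-C2, N4-O1 and C5-O9 are the three that break.

The starting molecule is a five-membered ring, read round as C2, N4, O1, C5 and O9, with O9 closing back onto C2. C5 is bonded to both ring oxygens, O1 and O9, and carries a third oxygen outside the ring as a carbonyl group. C2 is bonded to N4 and O9 in the ring and, outside it, to C3 of a sec-butyl group. C3 is a stereocentre bearing a hydrogen, a methyl group and an ethyl group. N4 bears no substituent: its two neighbours are C2 and O1.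

The break at N4-O1 opens the ring, and the break at C5-O9 cuts it a second time, so the ring comes apart into two fragments. One holds C5, O1 and the carbonyl oxygen; the other holds C2, N4 and O9. C3 parts from C2 and takes up N4, with its hydrogen, methyl and ethyl groups still attached, and it is drawn with the same arrangement on both sides, N4 standing in the place held by C2. In the isocyanate, N4 bears the sec-butyl group and C2-O9 rises to a double bond. In the carbon dioxide, O1-C5 rises to a double bond, next to the carbonyl oxygen that C5 has carried all along.

Electronic energies in the gas phase, barriers from the reactant at its lowest located minimum; both levels on geometries from B3LYP-D3(BJ)/def2-SVP. From B3LYP/def2-SVP to B3LYP-D3(BJ)/def2-SVP this step's barrier goes from 37.3 kcal/mol to 36.8 kcal/mol: by -0.5 kcal/mol. Of its class 213 steps are computed alike: for them that move has a median of -0.3 kcal/mol, and eight of ten lie between -0.6 kcal/mol and -0.2 kcal/mol: this step lies inside that span. A small median move, -0.3 kcal/mol: what counts on a next step of this class computed alike is the allowance, 0.3 kcal/mol around the barrier at B3LYP/def2-SVP with the median added: it held in eight of ten or more of these steps. For this step too the sum came within the allowance: 37.0 kcal/mol, 0.2 kcal/mol from its barrier at B3LYP-D3(BJ)/def2-SVP; without the median added the miss is 0.5 kcal/mol; this step is itself among the 213 steps counted.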